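`[H]/[O+:13]=[C-:9]\[CH:5]=[C:4](\C)[CH:3]1N[CH2:10]1>>C[C:4]1=[CH:3]N[CH2:10][C:9]([OH:13])=[CH:5]1` is the first reaction, and `C=[C:12]1[O:7][C:2](=O)[N:8]1N>>O=[C:2]=[O:7].C=[C:12]=[N:8]N` is the second reaction. The two share no molecule. Each begins with one molecule that holds a small ring with a nitrogen in it. What goes into the first reaction?

The reactant `[H]/[O+:13]=[C-:9]\[CH:5]=[C:4](\C)[CH:3]1N[CH2:10]1` is a chain with a small ring at one end. That ring has three members. They are C3, a nitrogen that bears a hydrogen, and the methylene carbon C10. C3 is joined to C4, which carries a methyl group and is drawn with a double bond to C5. C5 is joined to C9, and C9 is drawn with a formal negative charge and a double bond to O13. O13 bears a hydrogen and a formal positive charge. The charged end and the small ring stand at opposite ends of the chain from C3 to C9.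

Which bonds change? C10-C9 forms and C10-C3 breaks. The methylene carbon C10 keeps its nitrogen, lets go of C3 and takes hold of C9. The bonds along the chain are drawn anew as well. C9-O13 drops to a single bond and C9-C5 rises to a double bond. C4-C5 drops to a single bond and C4-C3 rises to a double bond.

What is there at the end that was not there at the start? The product `C[C:4]1=[CH:3]N[CH2:10][C:9]([OH:13])=[CH:5]1` is a ring of six members. It runs from C4 through C3, the nitrogen, C10 and C9 to C5. O13 is now the oxygen of a hydroxyl group on C9, and the methyl group is still on C4. The formal charges are gone, and the ring of three is gone too. At the transition state five of the six labelled atoms form a ring, and a bond that changes lies outside it.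

How high is the barrier, and in which kind of energy is it told?

All barriers here stand at ωB97M-V/def2-TZVP on geometries from B3LYP-D3(BJ)/def2-SVP in the gas phase; each barrier is counted from the minimum at the reactant end of the path. Zero-point and thermal terms come from the frequencies at B3LYP-D3(BJ)/def2-SVP, at 298.15 K. The barrier of the first reaction, kind by kind, in kcal/mol: 40.1 (electronic energy), 38.7 (with zero-point energy), 38.4 (enthalpy), 39.4 (free energy, harmonic, 1 atm), 39.1 (free energy, low modes after Grimme, 1 M).

What goes into the second reaction? The reactant `C=[C:12]1[O:7][C:2](=O)[N:8]1N` is a ring of four members. They are C12, O7, C2 and N8. C12 carries a methylene group by a double bond that points out of the ring. C2 carries a carbonyl oxygen, and N8 carries an amino group. The drawing shows formal charges nowhere.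

Which bonds change here? N8-C2 breaks and C12-O7 breaks. These two bonds lie across the ring from each other, and the ring comes apart into two pieces. C2-O7 rises to a double bond, and N8-C12 rises to a double bond. The reacting atoms form a ring of four atoms at the transition state.

What is there at the end? One product is carbon dioxide, `O=[C:2]=[O:7]`, made of C2, O7 and the former carbonyl oxygen. The other is `C=[C:12]=[N:8]N`, an open chain. In it C12 holds two double bonds, one to the methylene carbon and one to N8, and N8 still carries the amino group. How high does this barrier stand in the five kinds of energy?

For the second reaction, in kcal/mol: 42.7 in electronic energy, 40.4 with zero-point energy, 40.6 as an enthalpy, 41.1 as a free energy (harmonic, 1 atm), 40.4 as a free energy (low modes after Grimme, 1 M).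

Where are the two alike, read off the drawings, and where do they part? Each opens a small ring that contains a nitrogen, and each turns single bonds into double bonds. One reaction forms a bond and breaks a bond, and it ends in a new ring. The other breaks two bonds, forms none and ends without any ring. One starts with formal charges on carbon and oxygen; the other is drawn uncharged throughout. How does the count of molecules compare?

Side by side, the second reaction turns one molecule into two, the first reaction one into one; in neither is a hydrogen among the atoms whose bonds form or break.

What does zero-point energy do to each barrier? In the calculation, zero-point energy shifts the second reaction's barrier by -2.3 kcal/mol and the first reaction's by -1.4 kcal/mol; 0.9 kcal/mol lies between the two steps, and the lower one is the second reaction's.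

And the step from enthalpy to the harmonic free energy? Here from enthalpy to free energy (harmonic, 1 atm) the first reaction's barrier shifts by +1.0 kcal/mol and the second's by +0.5 kcal/mol: the two steps are about the same.

Where do the two zero-point steps stand among computed reactions of their own kinds? -1.4 kcal/mol is the first reaction's zero-point step; the 5,363 computed reactions in which one molecule stays one have a median of -2.2 kcal/mol, with the first tenth at -3.9 kcal/mol and the last at -0.9 kcal/mol: it lies between the two tenths. -2.3 kcal/mol is the second reaction's zero-point step; the 1,588 computed reactions in which one molecule ends as more have a median of -4.2 kcal/mol, with the first tenth at -6.1 kcal/mol and the last at -2.3 kcal/mol: it lies between the two tenths.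

What does the change of standard state do?

From 1 atm to 1 M neither free-energy barrier moves: in each reaction one species becomes one saddle point.

How do the two barriers stand to each other at the two ends of the series? By the computed values, in electronic energy the second reaction's barrier is the higher by 2.6 kcal/mol, in free energy (low modes after Grimme, 1 M) by 1.3 kcal/mol: the gap has shrunk by 1.3 kcal/mol.

How often does a pair of this kind show this order of zero-point steps? The zero-point step is the lower for the reaction whose molecule ends as more, as in 66 of 100 pairs of this kind.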